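What happens when the pyrone ring meets the substituted alkene, how high is the barrier, and in what order do the new bonds form? In `O=c1o[cH:7][cH:9][cH:1][cH:6]1` the ring carbon C7 sits next to the ring oxygen, and C6 sits next to the ring carbonyl carbon. In `COC[C:8](C(=O)OC)=[CH2:2]` C8 carries the ester group and the methoxymethyl group, while C2 is a methylene end. The step as drawn is `O=c1o[cH:7][cH:9][cH:1][cH:6]1.COC[C:8](C(=O)OC)=[CH2:2]>>COC[C@:8]1(C(=O)OC)[C@@H:6]2C(=O)O[C@@H:7]([CH:9]=[CH:1]2)[CH2:2]1`. The step drawn here, read from left to right, is a Diels-Alder reaction of a 2-pyrone with an alkene. C6-C8 forms and C7-C2 forms. C8-C2 drops to a single bond, and C1-C9 rises to a double bond. In `COC[C@:8]1(C(=O)OC)[C@@H:6]2C(=O)O[C@@H:7]([CH:9]=[CH:1]2)[CH2:2]1` the carbonyl carbon and the ring oxygen bridge C6 and C7.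

From these structures one would expect a reluctant ring partner. The forecaster reasoned that the pyrone ring would have to surrender some delocalization on the way to the transition state. The two groups on C8 should lift the barrier well above that of a simple diene with a bare acrylate. The forecaster reasoned that C7-C2 would form ahead of C6-C8 because C2 would be the open and electrophilic end of the conjugated ester, while C8 would be hemmed in by its two groups. The forecaster judged that an ester group alone would be too weak to stabilize an intermediate, so the path should run in one stage. The forecaster weighed the barrier against the two new bonds and concluded that the transition state would be central.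

Turning to the calculation, the level is B3LYP-D3(BJ)/def2-SVP in the gas phase and the energies are given in electronic energy, unless something else is named; a barrier is counted from the complex of the two partners. The bond orders are of Wiberg's kind, in the IAO basis and the charges are IAO charges.

Where does the transition state lie? The transition state lies at 40% of the stretch of the path in which the bonds change. The carbons to look at are C6, C8, C7 and C2: 40% into the stretch of the path in which the bonds change, the electronic energy at B3LYP-D3(BJ)/def2-SVP in the gas phase stands at 21.2 kcal/mol above the complex of the two partners; C6-C8 is 2.49 Å long (bond order 0.25), C7-C2 is 1.98 Å long (0.51). The climb comes out as a 21.2 kcal/mol barrier in electronic energy above the complex of the two partners at B3LYP-D3(BJ)/def2-SVP in the gas phase. Beside it stands a 24.2 kcal/mol barrier in electronic energy above the complex of the two partners at ωB97M-V/def2-TZVP//B3LYP-D3(BJ)/def2-SVP in the gas phase. On the height of the barrier, the blind forecast of 25.0 kcal/mol for the barrier in electronic energy above the complex of the two partners at B3LYP-D3(BJ)/def2-SVP in the gas phase came out 3.8 kcal/mol too high. The blind forecast that the transition state would be central does not hold: judged by how far the bond changes have come, the transition state is early.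

Do the two bonds change together or one after the other? The forecast that C7-C2 would change before C6-C8 along the path holds: along the path C6-C8 lags behind C7-C2. For the single bonds, C7-C2 reaches half of its change at 39% of the stretch of the path in which the bonds change, and C6-C8 reaches half of its change at 60% of that stretch. As for the shape of the path, the blind forecast that the path would run in one stage holds: along the path the bonds change in one stage.

Then look again at C6-C8 and C7-C2: 99% into the stretch of the path in which the bonds change, the electronic energy at B3LYP-D3(BJ)/def2-SVP in the gas phase stands at 7.1 kcal/mol below the complex of the two partners; C6-C8 is 1.70 Å long (bond order 0.84), C7-C2 is 1.55 Å long (0.97). At 99% of that stretch the path is not yet at its end: the energy there lies 7.9 kcal/mol above the minimum at the product end of the path. The calculation gives a reaction energy of -15.0 kcal/mol in electronic energy between the minima at the two ends of the path at B3LYP-D3(BJ)/def2-SVP in the gas phase. On the same geometries the more reliable ωB97M-V/def2-TZVP gives this step a reaction energy of -22.1 kcal/mol.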